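How far along its path does the saddle point of the step `CC(=O)[N-:6]/[N+:7](C)=[N:9]/C.C/[CH:1]=[CH:3]/OC(F)(F)F>>CC(=O)[N:6]1[N:7](C)[N:9](C)[C@H:1](C)[C@H:3]1OC(F)(F)F` lie, and where does that stand among steps of its kind?

Start with the bonds, and take them by their labels. Two bonds form: N9-C1 and N6-C3. No bond breaks outright. N9-N7 drops to a single bond, and C1-C3 drops to a single bond. N7-N6 is drawn as a single bond on both sides of the arrow. As drawn, from left to right, this step is a 1,3-dipolar cycloaddition of an azimine to an alkene.

Now let us read the two molecules atom by atom. On the left stands `C/[N:9]=[N+:7](\C)[N-:6]C(C)=O`, a chain of three nitrogen atoms: N6, N7 and N9. N6 is one end of the chain. It carries the formal negative charge and bears an acetyl group, joined to it through the carbonyl carbon. N7 is the centre of the chain. It carries the formal positive charge, bears a methyl group and is doubly bonded to N9. N9, the other end of the chain, bears a methyl group of its own.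

The second molecule is `C/[CH:1]=[CH:3]/OC(F)(F)F`, an alkene whose double bond joins C1 and C3. C1 bears a methyl group and one hydrogen. C3 bears one hydrogen and the oxygen of a trifluoromethoxy group, and that oxygen is bonded to a carbon carrying three fluorine atoms. The methyl group and the trifluoromethoxy group stand trans across C1-C3 as drawn.

The labels tell us which atoms pair up. N9, with its methyl group, bonds to C1, the carbon with the methyl group. N6, with its acetyl group, bonds to C3, the carbon with the trifluoromethoxy group. Both formal charges are gone in the drawn product, `CC(=O)[N:6]1[C@H:3](OC(F)(F)F)[C@@H:1](C)[N:9](C)[N:7]1C`. Its ring has five members: N6, N7, N9, C1 and C3. Each of the five carries a substituent: the acetyl group on N6, a methyl group on each of N7, N9 and C1, and the trifluoromethoxy group on C3.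

At the saddle point the reacting atoms form a ring of five atoms, and the shape of that transition state is exo. Endo and exo go by the alkene's methyl group here, and not by its ether group. How far have N9-C1 and N6-C3 come at that point?

A bond's progress is the share made of its change in Wiberg bond order from end to end of the path; the energies, electronic, in the gas phase, at B3LYP-D3(BJ)/def2-SVP, count from the complex of the two partners. 12.2 kcal/mol is the barrier, -36.6 kcal/mol the reaction energy. The saddle point has N9-C1 at 2.16 Å (bond order 0.36) and N6-C3 at 2.16 Å (bond order 0.32). At the saddle point the two forming bonds have come 34% of their way on the mean; its class, 45 steps computed alike, has a median of 39%, with eight of ten from 35% to 41%: this step lies at the lower edge of that span, within a point of its end. Of these steps the half with a reaction energy of -26.9 kcal/mol or under has its saddle points at a median of 38%, the other half at 40%: in this class the bonds have come less far at the saddle points of the more downhill steps; this step is of the more downhill half. Three classes computed alike, in the order of their median reaction energies, each with that median and with the median of how far the bonds have come at its saddle points: 166 steps of the kind a 1,3-dipolar cycloaddition of a nitrile ylide to an alkene: -61.9 kcal/mol, 23%; this step's own class, 45 steps: -26.9 kcal/mol, 39%; 49 steps of the kind a loss of carbon monoxide from a pyrrole-2,3-dione to an imidoylketene: +39.7 kcal/mol, 75%. On a next step of this step's class allow for 4 points to either side of the class's median: eight of ten or more of its steps lie within that; less far the more downhill that next step is. At the more reliable ωB97M-V/def2-TZVP the median reaction energy for the 1,3-dipolar cycloaddition of a nitrile ylide to an alkene would be about -70 kcal/mol in place of -61.9 kcal/mol. At ωB97M-V/def2-TZVP the median reaction energy for the loss of carbon monoxide from a pyrrole-2,3-dione to an imidoylketene would be about +31 kcal/mol in place of +39.7 kcal/mol.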